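`CC(=O)/[CH:7]=[CH:8]/[CH:1]=[CH2:4].C=C[CH:5]=[O:6]>>C=C[C@H:5]1[CH2:4][CH:1]=[CH:8][C@@H:7](C(C)=O)[O:6]1`

`C/[CH:7]=[CH:8]/[CH:1]=[CH2:4].C=C[CH:5]=[O:6]>>C=C[C@@H:5]1[CH2:4][CH:1]=[CH:8][C@H:7](C)[O:6]1`

The two reactions drawn here belong to one class: read from left to right, each is a hetero-Diels-Alder reaction of a diene with a heterodienophile.

What stays the same in both reactions is the partner and the way it is taken up. The partner is acrolein, an aldehyde with a vinyl group on its carbonyl carbon C5; O6 is the carbonyl oxygen. The other molecule in each case is a diene, a chain of four carbons running C4, C1, C8, C7, with double bonds C4-C1 and C8-C7 joined by the single bond C1-C8. Two bonds form: C4-C5, from the methylene end of the diene to the carbonyl carbon, and C7-O6, from the other end of the diene to the carbonyl oxygen. No bond breaks. C5-O6, C4-C1 and C8-C7 each drop to a single bond, and C1-C8 rises to a double bond. The one group that is changed sits on C7, an atom that gains a bond: the acetyl member carries an acetyl group there, a ketone joined through its carbonyl carbon, and the methyl member carries a methyl group. Each product is a six-membered ring of O6, C5, C4, C1, C8 and C7, with C1-C8 as its double bond. The vinyl group stands on C5, and the acetyl or methyl group on C7, one on each side of the ring oxygen.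

Two barriers that lie 1.0 kcal/mol or less apart count as too close to call; every barrier below is an electronic energy in the gas phase; either member's barrier starts from the separated molecules; each structure is the one optimised at B3LYP-D3(BJ)/def2-SVP, whatever the level of its energy.

The acetyl member's barrier stands at 27.7 kcal/mol and the methyl member's at 24.4 kcal/mol at M06-2X/def2-TZVP; the methyl member's is the lower by 3.3 kcal/mol.

The barriers at ωB97M-V/def2-TZVP are 27.7 kcal/mol for the acetyl member and 24.6 kcal/mol for the methyl member: the methyl member has the lower barrier, by 3.1 kcal/mol.

Going from M06-2X/def2-TZVP to ωB97M-V/def2-TZVP, the barrier of the acetyl member moves by 0.0 kcal/mol, that of the methyl member by +0.2 kcal/mol; the methyl member's barrier less the acetyl member's makes a gap of -3.3 kcal/mol before the change and of -3.1 kcal/mol after, a move of 0.2 kcal/mol.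

For the 527 pairs counted in this class, which 530 reactions make up, by size, the median move is 0.5 kcal/mol for a barrier and 0.2 kcal/mol for a gap, and eight gaps of ten move by 0.4 kcal/mol or less; counted over the 379 pairs whose gap is called at M06-2X/def2-TZVP: the same order at ωB97M-V/def2-TZVP in 361, the other order in none, too close to call in 18; this pair is among those counted.

When a further pair of the class is taken up, carry the gap over from M06-2X/def2-TZVP to ωB97M-V/def2-TZVP unchanged and allow 0.4 kcal/mol, which covers eight cases of ten; against a gap's 0.2 kcal/mol, a barrier's own median move is 0.5 kcal/mol: twice as much or more; what is counted is what the change of level does to a pair's gap, not the error of either level.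

This pair's own move of the gap, 0.2 kcal/mol, lies within the 0.4 kcal/mol that covers eight cases of ten; and the order stands: the lower barrier is the methyl member's at M06-2X/def2-TZVP and at ωB97M-V/def2-TZVP.

How often such an estimate holds was counted on some computed cases of the class; for further cases it may hold less often.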